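`O=C1CC/[N+:2](=[CH:4]\c2ccc(Br)cc2)[N-:1]1.[CH2:7]=[O:9]`

Let us start with what both reactions share. Each begins with a five-membered ring that holds a carbonyl group and two adjacent nitrogens, N2 with the positive formal charge and N1 with the negative one, and N2 carries a double bond out to C4. The partner in both cases is formaldehyde, `C=O`. We put the two reactions on the board, the 4-bromophenyl member `O=C1CC/[N+:2](=[CH:4]\c2ccc(Br)cc2)[N-:1]1.[CH2:7]=[O:9]>>O=C1CC[N:2]2[C@H:4](c3ccc(Br)cc3)[O:9][CH2:7][N:1]12` and then the cyclobutyl member `O=C1CC/[N+:2](=[CH:4]\C2CCC2)[N-:1]1.[CH2:7]=[O:9]>>O=C1CC[N:2]2[C@H:4](C3CCC3)[O:9][CH2:7][N:1]12`.

Reading the atom labels across each arrow, we see two bonds form: C4-O9 and N1-C7. C4-N2 drops to a single bond, and O9-C7 drops to a single bond. Each drawn product carries two five-membered rings, and the old ring is still there as one of them.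

Now the one difference. One group is a benzene ring with bromine opposite the point of attachment. The other is a saturated four-membered carbon ring. Either group stands directly on C4, and C4 is an atom that gains a bond. We have swapped something on a reacting atom, then, and everything else on the board stays put.

What does the swap do to the barrier? What happens at the transition state of each member, bond by bond? And where does each step end?

We begin by agreeing on a convention: unless something else is named, barriers are counted from the separated molecules and given in electronic energy, in the gas phase, at ωB97M-V/def2-TZVP//B3LYP-D3(BJ)/def2-SVP. With that agreed, we can write down the effect of the swap: from the cyclobutyl member to the 4-bromophenyl member the barrier in electronic energy above the separated molecules at ωB97M-V/def2-TZVP//B3LYP-D3(BJ)/def2-SVP in the gas phase goes up by 1.3 kcal/mol, from -3.7 kcal/mol to -2.4 kcal/mol.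

Next we go to the transition states, and we begin with the bond that C4 gains. How far has C4-O9 come in each member? Then N1-C7, at the other end of the formaldehyde: how far has that one come? We also want to know what charge sits on C4, N1, O9 and C7, and how evenly the two new bonds develop. For these quantities we fix our terms: charges are IAO charges and bond orders are Wiberg bond orders in the IAO basis, at B3LYP-D3(BJ)/def2-SVP. Setting the two saddle points side by side, the two members are about the same in the mean share of their change in bond order that the two forming bonds have made, the charge on C4, the charge on N1, the charge on O9, the charge on C7 and the synchronicity, all at the transition state.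

That leaves the end of the path, where both members arrive at their two-ring products. Here, the reaction energy in electronic energy between the separate, relaxed molecules of the two sides at ωB97M-V/def2-TZVP//B3LYP-D3(BJ)/def2-SVP in the gas phase for the cyclobutyl member, -34.8 kcal/mol, is higher than that for the 4-bromophenyl member, -35.9 kcal/mol.

Let us go back to the two barriers for a second reading: the barrier in electronic energy above the separated molecules at B3LYP-D3(BJ)/def2-SVP in the gas phase for the 4-bromophenyl member, -1.2 kcal/mol, is higher than that for the cyclobutyl member, -5.5 kcal/mol.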